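Student: how do I estimate the barrier and the saddle-point geometry for this ring opening with a hydrogen shift?

Here is the problem as it is set. Take the reaction `C1[O:9][C@H:5]2C[C@@H:1]12>>C1[O+:9]=[C-:5]C[CH2:1]1`. How high is the barrier above the reactant, and how long are C1-H5, C5-H5 and C1-C5 at the transition state? The answer is wanted in the following convention. The data set of Grambow, Pattanaik and Green reports no path followed down from this saddle point; it checked that the motion of the imaginary mode fits the bonds that change. The saddle point and the energies at B97-D3/def2-mSVP are the set's: electronic energies in the gas phase, each side as the set optimised it. Ours, at B3LYP-D3(BJ)/def2-SVP on the set's geometries, are the bond orders (Wiberg, IAO basis), the IAO charges and any energy named at that level.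

Begin with the drawn structures. In the reactant C1 and C5 are bonded to each other, C5 is also bonded to O9 and bears H5. In the product C1 and C5 are not bonded, the former H5 sits on C1, and C5 is drawn with a negative formal charge next to a positively charged O9. So C1-C5 breaks, C5-H5 breaks and C1-H5 forms. The reacting atoms C1, C5 and H5 make a ring of three atoms at the transition state.

What would one expect without a computer? The forecaster reasoned that opening the small fused rings should help, and that the oxygen next to C5 should ease the cost of a carbon with only two neighbours. It thought that this cost would nevertheless outweigh the help. The forecaster assumed that the back reaction would have a barrier of its own, and it reasoned that the forward barrier would stack that on the energy of the product. It pictured H5 at the saddle point as closer to C1 than to C5.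

Now the energies. The calculation gives a barrier above the reactant that comes to 56.3 kcal/mol. Concerning this height, the blind forecast of 42.0 kcal/mol for the barrier lies 14.3 kcal/mol under the calculated value. The two sides are set against each other by a reaction energy of 1.6 kcal/mol. For the way back the set has a 54.7 kcal/mol reverse barrier above the product.

Next the geometry. The optimised saddle point shows lengths of 1.32 Å for C1-H5 and 1.41 Å for C5-H5 and 1.88 Å for C1-C5 at the transition state. For comparison, the reactant has C5-H5 measuring 1.09 Å in the reactant and C1-C5 measuring 1.51 Å. On the forming bond: the blind forecast of 1.28 Å for C1-H5 at the transition state is 0.04 Å shorter than the calculated value and counts as a hit. The forecast of 1.40 Å for C5-H5 is 0.01 Å shorter than the calculated value and counts as a hit. As to how far the bonds have changed, on average the three forming and breaking bonds stand at 52% of their change in bond order.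

In short: a barrier of 56.3 kcal/mol above the reactant at B97-D3/def2-mSVP; C1-H5 at 1.32 Å and C5-H5 at 1.41 Å and C1-C5 at 1.88 Å at the transition state.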